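Notes on the pair, starting from the drawing: `FC(F)(F)/[CH:3]=[CH:6]/[CH:5]=[CH2:8].Fc1c(F)c(F)c(C[CH:7]=[O:2])c(F)c1F>>Fc1c(F)c(F)c(C[C@H:7]2[C@H:3](C(F)(F)F)[CH:6]=[CH:5][CH2:8][O:2]2)c(F)c1F`. The diene `[CH2:8]=[CH:5]/[CH:6]=[CH:3]/C(F)(F)F` is common to both reactions, and its trifluoromethyl group sits on C3. C3-C7 and C8-O2 form, and the product ring has six atoms. C3-C6 and C5-C8 drop to single bonds, C6-C5 rises to a double bond, and C7-O2 drops to a single bond.

The one change is on the aldehyde. In `[O:2]=[CH:7]Cc1c(F)c(F)c(F)c(F)c1F` a pentafluorophenyl group stands on the methylene next to C7, and in `CN(C)C(=O)CC=O` a dimethylcarbamoyl group stands in that same place. The varied group is therefore on neither atom of the aldehyde that gains a bond.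

What would one guess from the structures alone? The forecaster reasoned that the varied group would act mainly through induction and dispersion. It thought the pentafluorophenyl group would pull harder than the dimethylcarbamoyl group, whose nitrogen lone pair would feed its own carbonyl. That pull should make C7 a stronger acceptor for C3. The fluorinated ring might also gain a dispersion contact with the diene that the amide could not match. The forecaster expected the pentafluorophenyl member to have the lower barrier, and it reasoned that the intervening carbon would limit the gap.

The setting, unless another is named: electronic energy, ωB97M-V/def2-TZVP//B3LYP-D3(BJ)/def2-SVP, the gas phase, with a barrier measured from the separated molecules. Each member's transition state is the exo one; the endo paths are not compared here. The blind forecast that the pentafluorophenyl member would have the lower barrier does not hold: the barrier in electronic energy above the separated molecules at ωB97M-V/def2-TZVP//B3LYP-D3(BJ)/def2-SVP in the gas phase for the dimethylcarbamoyl member, 22.9 kcal/mol, is lower than that for the pentafluorophenyl member, 26.6 kcal/mol. On the size of the gap, the blind forecast of 1.5 kcal/mol for the gap by which the pentafluorophenyl member would lie below the other, both barriers taken in electronic energy above the separated molecules at ωB97M-V/def2-TZVP//B3LYP-D3(BJ)/def2-SVP in the gas phase, came out 5.2 kcal/mol too large. Stated from one member to the other, the barrier in electronic energy above the separated molecules at ωB97M-V/def2-TZVP//B3LYP-D3(BJ)/def2-SVP in the gas phase of the pentafluorophenyl member lies 3.7 kcal/mol above that of the dimethylcarbamoyl member.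

Now the transition states, one bond at a time. For the progress of the bonds, the bond orders are of Wiberg's kind, in the IAO basis, at B3LYP-D3(BJ)/def2-SVP. The varied group stands one carbon from C7. The bond to ask about next is C3-C7. C3-C7 at the transition state of the dimethylcarbamoyl member, 2.12 Å, is shorter than that bond at the transition state of the pentafluorophenyl member, 2.21 Å. The other forming bond is C8-O2, and there C8-O2 at the transition state of the dimethylcarbamoyl member, 1.99 Å, is longer than that bond at the transition state of the pentafluorophenyl member, 1.91 Å. At the transition state of the pentafluorophenyl member, C8-O2 and C3-C7 are about equally far along. As for the place on the path, the transition state is central in both members. On overall progress, the two members are about the same in the mean share of their change in bond order that the two forming bonds have made and the synchronicity, all at the transition state. At the end of the step, the reaction energy in electronic energy between the separate, relaxed molecules of the two sides at ωB97M-V/def2-TZVP//B3LYP-D3(BJ)/def2-SVP in the gas phase for the dimethylcarbamoyl member, -27.7 kcal/mol, and that for the pentafluorophenyl member, -27.7 kcal/mol, are about the same.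

Does the barrier go along with the C3-C7 distance at the transition state?

In this pair the lower barrier in electronic energy above the separated molecules at ωB97M-V/def2-TZVP//B3LYP-D3(BJ)/def2-SVP in the gas phase goes with the shorter C3-C7 distance at the transition state.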